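The reactant `CC(N)(N)[CH:6]([OH:1])[CH3:2]` is a saturated amino alcohol. Read off the drawing, C6 carries four different things: the hydroxyl oxygen O1, the hydrogen H6, the methyl carbon C2, and a quaternary carbon that itself holds a methyl group and two amino groups. On the product side stand `[H]/[O+:1]=[C-:6]/C(C)(N)N` and methane, `[CH4:2]`. In the first of these C6 keeps only O1 and the quaternary carbon as neighbours, and the drawing gives it a formal negative charge against a formal positive charge on O1.

Setting the two drawings side by side gives the list of changes. C6-H6 breaks and C6-C2 breaks, while C2-H6 forms. Both leaving groups depart from the same carbon and are joined to each other in the product, so the reacting atoms C6, C2 and H6 make a ring of three atoms at the saddle point.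

What would one anticipate from the structures alone? The forecaster reasoned that an ordinary saturated alcohol offers nothing to ease such a step. It reasoned that the product with the two-coordinate carbon would lie high in energy, and it thought that the hydroxyl lone pair and the amino-bearing neighbour would relieve this only slightly. The forecaster assumed that the back reaction would need only a small barrier, so that the forward barrier should be the energy gap between the two sides plus that small increment. For the geometry, the forecaster pictured H6 between the two carbons and expected it to sit somewhat closer to C2 than to C6. The forecaster argued that the stretched C6-H6 bond would have given up more bond order than the new C2-H6 bond would have acquired, and it concluded that the breaking bond should be the further along.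

Turning to the geometry of the three-membered ring, the calculation places 1.25 Å for C2-H6 and 1.28 Å for C6-H6 and 1.87 Å for C6-C2 at the transition state. For the two bonds to hydrogen, C2-H6 at the transition state, 1.25 Å, and C6-H6, 1.28 Å, are about the same. On the forming bond, the blind forecast of 1.30 Å for C2-H6 at the transition state came out 0.05 Å too long, which counts as a hit. On the breaking bond, the forecast of 1.40 Å for C6-H6 came out 0.12 Å too long, which counts as a hit.

Distances alone do not say what share of its change each bond has made. For that a definition is needed: the charges are IAO charges and the bond orders are of Wiberg's kind, in the IAO basis, at B3LYP-D3(BJ)/def2-SVP on the data set's geometries. With it, the calculation gives a C2-H6 bond order of 0.47 at the transition state, a C6-H6 bond order of 0.44 and a C6-C2 bond order of 0.51. Expressed as shares, C2-H6 has made 48% of its change in bond order, and C6-H6 has made 53% of its change in bond order. For the carbon-carbon bond, C6-C2 has made 49% of its change in bond order. Comparing the two breaking bonds at C6, C6-H6 and C6-C2 are about equally far along at the transition state. On the two bonds to hydrogen: the blind forecast that C6-H6 would be further along than C2-H6 at the transition state stays open: the calculation does not settle it. As to where the saddle point stands between the two sides, the three forming and breaking bonds have made 50% of their change in bond order on average at the transition state, and the transition state is central. The remaining bond of interest is the one to oxygen, for which the calculation gives a C6-O1 bond order of 1.03 at the transition state.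

How is the charge spread over the ring? The calculation assigns a charge of -0.20 e on C6, a charge of 0.25 e on H6 and a charge of -0.38 e on C2.

Only now do the energies come in, and their convention has to be fixed: the level is B3LYP-D3/TZVP in the gas phase and the energies are given in electronic energy, unless something else is named; a barrier is counted from the reactant as the data set optimised it on its own. The energies are the RGD1 data set's own, at B3LYP-D3/TZVP; the set assigned the saddle point to this reaction with a trained classifier and reports no path followed from it at a DFT level; bond orders and charges are ours, at B3LYP-D3(BJ)/def2-SVP on the data set's geometries. What is shown is thus limited to three stationary pictures and an assignment by classifier. For the gap between the two sides the calculation gives a reaction energy of 61.6 kcal/mol in electronic energy at B3LYP-D3/TZVP in the gas phase (between the molecules of the two sides, each as the data set optimised it on its own). For the way back it gives a reverse barrier of 41.7 kcal/mol in electronic energy at B3LYP-D3/TZVP in the gas phase (above the separate products, each as the data set optimised it on its own). At this level and counted this way, that is higher than the small barrier the forecaster assumed for the back reaction. The forward climb comes out as a barrier of 103.3 kcal/mol in electronic energy at B3LYP-D3/TZVP in the gas phase (above the reactant as the data set optimised it on its own). On that height, the blind forecast of 78.0 kcal/mol for the barrier in electronic energy at B3LYP-D3/TZVP in the gas phase (above the reactant as the data set optimised it on its own) came out 25.3 kcal/mol too low.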